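Start with what sits on the reacting atoms. In `C/[N:8]=[N+:4](\C)[N-:3]c1ccc(Br)cc1` a methyl group sits on N8, a second methyl group sits on the central N4, and a para-bromophenyl ring sits on N3. The formal positive charge is on N4 and the formal negative charge is on N3. In `Cl[C:6]#[CH:5]` chlorine sits on C6 and hydrogen on C5. Drawn out, the step is `C/[N:8]=[N+:4](\C)[N-:3]c1ccc(Br)cc1.Cl[C:6]#[CH:5]>>C[N:8]1[N:4](C)[N:3](c2ccc(Br)cc2)[C:6](Cl)=[CH:5]1`.

The step drawn here, read from left to right, is a 1,3-dipolar cycloaddition of an azimine to an alkyne.

Two new bonds form, N8-C5 and N3-C6, and a ring of five atoms closes through N8, N4, N3, C6 and C5. The N8-N4 double bond drops to a single bond. The triple bond C5-C6 becomes a double bond in the ring.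

What would a chemist guess from these drawings? The forecaster reasoned that this dipole would react fairly readily because bending it should not cost much. It reasoned that an alkyne would be a poorer partner than an alkene because its linear shape would have to bend. The forecaster judged that the chlorine would give only moderate activation. For the overall change, the forecaster expected that trading the carbon-carbon pi bond and the nitrogen pi system for two new carbon-nitrogen sigma bonds would release energy. It thought that repulsion between lone pairs on the three adjacent nitrogens would temper that gain.

So what does the top of the climb cost?

The level is ωB97M-V/def2-TZVP//B3LYP-D3(BJ)/def2-SVP in the gas phase and the energies are given in electronic energy, unless something else is named; a barrier is counted from the separated molecules. The calculation gives a barrier in electronic energy above the separated molecules at ωB97M-V/def2-TZVP//B3LYP-D3(BJ)/def2-SVP in the gas phase that comes to 15.8 kcal/mol. The blind forecast of 14.0 kcal/mol for the barrier in electronic energy above the separated molecules at ωB97M-V/def2-TZVP//B3LYP-D3(BJ)/def2-SVP in the gas phase was 1.8 kcal/mol too low, which counts as a hit.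

That is one number for this saddle point, and the other kinds of energy each give their own. Zero-point energy comes first, with a barrier in electronic energy with zero-point energy above the separated molecules at ωB97M-V/def2-TZVP//B3LYP-D3(BJ)/def2-SVP in the gas phase that comes to 16.5 kcal/mol. Enthalpy comes next, with a barrier in enthalpy above the separated molecules at ωB97M-V/def2-TZVP//B3LYP-D3(BJ)/def2-SVP in the gas phase that comes to 15.9 kcal/mol. For free energy the calculation has a barrier in free energy (harmonic, 1 atm) above the separated molecules at ωB97M-V/def2-TZVP//B3LYP-D3(BJ)/def2-SVP in the gas phase that comes to 27.9 kcal/mol. Seen as a shift, going from electronic energy to free energy (harmonic, 1 atm) at B3LYP-D3(BJ)/def2-SVP in the gas phase raises the barrier, counted from the separated molecules, by 12.1 kcal/mol. The treatment of low modes brings a barrier in free energy (low modes after Grimme, 1 atm) above the separated molecules at ωB97M-V/def2-TZVP//B3LYP-D3(BJ)/def2-SVP in the gas phase that comes to 28.3 kcal/mol.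

A free energy for dissolved species refers to a standard state of unit concentration for every species, counted in moles per litre. On that footing the calculation holds a barrier in free energy (harmonic, 1 M) above the separated molecules at ωB97M-V/def2-TZVP//B3LYP-D3(BJ)/def2-SVP in the gas phase that comes to 26.0 kcal/mol. With the low modes treated as before, the figure is a barrier in free energy (low modes after Grimme, 1 M) above the separated molecules at ωB97M-V/def2-TZVP//B3LYP-D3(BJ)/def2-SVP in the gas phase that comes to 26.5 kcal/mol.

Now to where the step leads, the closed ring. The step has a reaction energy in electronic energy between the minima at the two ends of the path at B3LYP-D3(BJ)/def2-SVP in the gas phase that comes to -46.7 kcal/mol. It shows a reaction energy in electronic energy between the minima at the two ends of the path at ωB97M-V/def2-TZVP//B3LYP-D3(BJ)/def2-SVP in the gas phase that comes to -49.6 kcal/mol. The calculation finds a reaction energy in electronic energy between the separate, relaxed molecules of the two sides at ωB97M-V/def2-TZVP//B3LYP-D3(BJ)/def2-SVP in the gas phase that comes to -60.8 kcal/mol. The blind forecast of -45.0 kcal/mol for the reaction energy in electronic energy between the separate, relaxed molecules of the two sides at ωB97M-V/def2-TZVP//B3LYP-D3(BJ)/def2-SVP in the gas phase was 15.8 kcal/mol too high.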